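`COc1ccc(-c2ccc(-[c:7]3[n:5][s:3][c:6](=O)[o:9]3)o2)cc1`

What sits on the reacting atoms? The reactant has a five-membered ring of carbon, nitrogen, sulfur, carbon and oxygen. C7 bears a furan ring, and the far side of that furan bears a para-methoxyphenyl group. N5 stands between C7 and S3. C6 is bonded to S3 and O9 and also carries a doubly bound oxygen outside the ring. O9 links back to C7.

The whole step, with its labels, is `COc1ccc(-c2ccc(-[c:7]3[n:5][s:3][c:6](=O)[o:9]3)o2)cc1>>COc1ccc(-c2ccc([C:7]#[N+:5][S-:3])o2)cc1.O=[C:6]=[O:9]`.

The step drawn here, read from left to right, is a loss of carbon dioxide from a 1,3,4-oxathiazol-2-one to a nitrile sulfide.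

Which bonds have to go? The drawing names C7-O9 and S3-C6: both break, and C6 and O9 leave in carbon dioxide.

What might that cost? The forecaster reasoned that two sigma bonds break here with no new sigma bond to pay for them. It expected the emerging pi bonds to compensate. The forecaster thought that the conjugated aryl groups would stabilize the partial charges of the dipole in the transition state, and that this would lower the barrier. And the end of the step? The forecaster reasoned that very stable carbon dioxide and the high-energy nitrile sulfide would largely cancel. It expected the extended conjugation to tilt the step slightly downhill.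

A sceptic first asks what any energy here refers to. The level is ωB97M-V/def2-TZVP//B3LYP-D3(BJ)/def2-SVP in the gas phase and the energies are given in electronic energy, unless something else is named; a barrier is counted from the reactant at its lowest located minimum.

How high is the saddle point, then? The calculation gives a barrier of 41.8 kcal/mol in electronic energy above the reactant at its lowest located minimum at ωB97M-V/def2-TZVP//B3LYP-D3(BJ)/def2-SVP in the gas phase.

The blind forecast of 31.0 kcal/mol for the barrier in electronic energy above the reactant at its lowest located minimum at ωB97M-V/def2-TZVP//B3LYP-D3(BJ)/def2-SVP in the gas phase lies 10.8 kcal/mol under the calculated value.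

What happens once the nuclei are allowed to vibrate? Zero-point energy is the vibrational energy a molecule keeps even in its lowest state. With that term included, the climb comes to a barrier of 39.6 kcal/mol in electronic energy with zero-point energy above the reactant at its lowest located minimum at ωB97M-V/def2-TZVP//B3LYP-D3(BJ)/def2-SVP in the gas phase.

Thermal terms are the next thing to ask about. Enthalpy brings a barrier of 40.2 kcal/mol in enthalpy above the reactant at its lowest located minimum at ωB97M-V/def2-TZVP//B3LYP-D3(BJ)/def2-SVP in the gas phase.

Free energy in harmonic form gives a barrier of 38.0 kcal/mol in free energy (harmonic, 1 atm) above the reactant at its lowest located minimum at ωB97M-V/def2-TZVP//B3LYP-D3(BJ)/def2-SVP in the gas phase.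

Does the treatment of low modes count? Handling them after Grimme yields a barrier of 38.7 kcal/mol in free energy (low modes after Grimme, 1 atm) above the reactant at its lowest located minimum at ωB97M-V/def2-TZVP//B3LYP-D3(BJ)/def2-SVP in the gas phase.

And the standard state? The harmonic figure becomes a barrier of 38.0 kcal/mol in free energy (harmonic, 1 M) above the reactant at its lowest located minimum at ωB97M-V/def2-TZVP//B3LYP-D3(BJ)/def2-SVP in the gas phase.

The Grimme figure becomes a barrier of 38.7 kcal/mol in free energy (low modes after Grimme, 1 M) above the reactant at its lowest located minimum at ωB97M-V/def2-TZVP//B3LYP-D3(BJ)/def2-SVP in the gas phase.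

What do other levels make of the same geometries? The barrier in electronic energy above the reactant at its lowest located minimum in the gas phase, always with the saddle point and the minima on both sides as optimised at B3LYP-D3(BJ)/def2-SVP, comes to 34.4 kcal/mol at B3LYP-D3(BJ)/def2-SVP, 34.4 kcal/mol at B3LYP-D3(BJ)/6-31G(d), 33.4 kcal/mol at B3LYP-D3(BJ)/def2-TZVP, 42.2 kcal/mol at M06-2X/6-31G(d) and 41.8 kcal/mol at ωB97M-V/def2-TZVP.

Each can then be held against the level of the geometry. In one comparison, set against B3LYP-D3(BJ)/def2-SVP, B3LYP-D3(BJ)/6-31G(d)//B3LYP-D3(BJ)/def2-SVP moves the barrier, counted from the reactant at its lowest located minimum, by 0.0 kcal/mol, which counts as about the same, both in electronic energy in the gas phase. In another, set against B3LYP-D3(BJ)/def2-SVP, M06-2X/6-31G(d)//B3LYP-D3(BJ)/def2-SVP raises the barrier, counted from the reactant at its lowest located minimum, by 7.8 kcal/mol, both in electronic energy in the gas phase.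

Where does the step lead? The path shows a reaction energy of 7.7 kcal/mol in electronic energy between the minima at the two ends of the path at B3LYP-D3(BJ)/def2-SVP in the gas phase.

It also shows a reaction energy of 17.6 kcal/mol in electronic energy between the minima at the two ends of the path at ωB97M-V/def2-TZVP//B3LYP-D3(BJ)/def2-SVP in the gas phase.

The step carries a reaction energy of 21.7 kcal/mol in electronic energy between the separate, relaxed molecules of the two sides at ωB97M-V/def2-TZVP//B3LYP-D3(BJ)/def2-SVP in the gas phase.

The blind forecast of -3.0 kcal/mol for the reaction energy in electronic energy between the separate, relaxed molecules of the two sides at ωB97M-V/def2-TZVP//B3LYP-D3(BJ)/def2-SVP in the gas phase lies 24.7 kcal/mol under the calculated value.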